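Which bonds have to be made and broken in `C[C@@H:7]1[CH:6]=[C:1](C(F)(F)F)[CH2:3][O:9][C:8]1=O>>C/[CH:7]=[CH:6]\[C:1](C(F)(F)F)=[CH2:3].O=[C:8]=[O:9]`? C7-C8 and C3-O9 break, and no two atoms that stand apart in the reactant become bonded.

The step drawn here, read from left to right, is a retro-hetero-Diels-Alder loss of carbon dioxide from a 3,6-dihydro-2-pyranone to a diene.

What is the reactant? It is a six-membered ring of five carbons and one oxygen, running C7, C6, C1, C3, O9, C8 and back to C7, with a double bond between C6 and C1. C8 carries a carbonyl oxygen, and with O9 it forms a cyclic ester group.

What stands on the other reacting atoms? C7 is a stereocentre with a methyl group and one hydrogen, C6 has one hydrogen, C1 bears the trifluoromethyl group, and C3 is a methylene carbon.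

What do the two products look like? C7-C6 rises to a double bond, C6-C1 drops to a single bond, and C1-C3 rises to a double bond. The chain C3, C1, C6, C7 is the diene, with a methylene end at C3 and with the methyl group and C1 drawn cis across C7-C6. O9-C8 rises to a double bond, and C8 with its two oxygens is carbon dioxide.

The geometries are those optimised in the gas phase, and a solvent model enters by single-point energies on them; one level serves throughout, B3LYP-D3(BJ)/def2-SVP, and the energies are electronic; as its zero a barrier has the reactant at its lowest located minimum. For this step the calculation gives a barrier of 47.0 kcal/mol in the gas phase and of 45.9 kcal/mol in a conductor-like polarizable continuum model of acetonitrile: a change of -1.1 kcal/mol. In the class as counted, 493 steps, a median shift of -2.4 kcal/mol is found, and a span of -4.2 kcal/mol to -0.8 kcal/mol for eight of ten; this step, itself counted, lies within that span. When a further step of the class is taken up, the barrier in the conductor-like model of acetonitrile is estimated as the one in the gas phase less 2.4 kcal/mol; that estimate has a margin of 1.8 kcal/mol, the span's greatest distance from the median; that margin is on the change of medium alone; with 1.8 kcal/mol of margin on 2.4 kcal/mol, eight cases of ten share the sign of the shift, while its size runs from -4.2 kcal/mol to -0.8 kcal/mol. On the present step 47.0 kcal/mol less 2.4 kcal/mol comes out at 44.6 kcal/mol, while the conductor-like model of acetonitrile gives 45.9 kcal/mol, and that leaves 1.3 kcal/mol, inside the margin; the barrier in the gas phase, left as it is, lies 1.1 kcal/mol from the value computed in the conductor-like model of acetonitrile: nearer than the rule's estimate.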